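Let us put the step on the board: `C[C:7]1(C)[CH:4]=[CH:1][C:3](c2ccc(C#N)cc2)=[CH:8][S:5]1>>C[C:7](C)=[CH:4]/[CH:1]=[C:3](/c1ccc(C#N)cc1)[CH:8]=[S:5]`.

One bond has to break, S5-C7, and the drawing asks for no new connection between atoms. We read round the six-membered ring of the reactant: S5, C8, C3, C1, C4, C7, and back to S5. C7 carries two methyl groups and C3 carries the cyanophenyl group. Once we erase S5-C7, we redraw the double bonds along the chain. S5-C8 rises to a double bond. C7-C4 rises to a double bond, and C1-C3 rises to a double bond. C4-C1 drops to a single bond. C3-C8 drops to a single bond. Our product has S5 at one end of an open chain, doubly bonded to C8, and C7 with its two methyl groups at the other end.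

The step drawn here, read from left to right, is a six-electron ring opening of a 2H-thiopyran, in which the bond from sulfur to the saturated ring carbon breaks, to an open-chain thiocarbonyl compound with a cis middle double bond.

What do we want to know from here? How high is the saddle point for this opening? How far does that number differ from one level of theory to the next? And what does the reaction energy come to at each of them?

We locate the saddle point and the minima on both sides at B3LYP-D3(BJ)/def2-SVP, and every other level is a single point on those geometries. The level is B3LYP-D3(BJ)/def2-SVP in the gas phase and the energies are given in electronic energy, unless something else is named; a barrier is counted from the reactant at its lowest located minimum.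

We start with the level of the geometries, where the calculation gives a 23.9 kcal/mol barrier in electronic energy above the reactant at its lowest located minimum at B3LYP-D3(BJ)/def2-SVP in the gas phase. For the next single point we keep the density functional and swap the basis set, and that yields a 23.2 kcal/mol barrier in electronic energy above the reactant at its lowest located minimum at B3LYP-D3(BJ)/6-31G(d)//B3LYP-D3(BJ)/def2-SVP in the gas phase. A different density functional on that basis set brings a 29.9 kcal/mol barrier in electronic energy above the reactant at its lowest located minimum at M06-2X/6-31G(d)//B3LYP-D3(BJ)/def2-SVP in the gas phase. Our final entry pairs another density functional with another basis set, and it comes to a 28.9 kcal/mol barrier in electronic energy above the reactant at its lowest located minimum at PBE0-D3(BJ)/def2-TZVP//B3LYP-D3(BJ)/def2-SVP in the gas phase.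

Now we write the product against the reactant, in the same order. The level of the geometries has a 13.6 kcal/mol reaction energy in electronic energy between the separate, relaxed molecules of the two sides at B3LYP-D3(BJ)/def2-SVP in the gas phase. The next entry on the board is a 12.2 kcal/mol reaction energy in electronic energy between the separate, relaxed molecules of the two sides at B3LYP-D3(BJ)/6-31G(d)//B3LYP-D3(BJ)/def2-SVP in the gas phase. Beneath it we write a 17.5 kcal/mol reaction energy in electronic energy between the separate, relaxed molecules of the two sides at M06-2X/6-31G(d)//B3LYP-D3(BJ)/def2-SVP in the gas phase. The final line carries an 18.4 kcal/mol reaction energy in electronic energy between the separate, relaxed molecules of the two sides at PBE0-D3(BJ)/def2-TZVP//B3LYP-D3(BJ)/def2-SVP in the gas phase.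

Now we return to the barriers and take the differences, one single point at a time. Set against B3LYP-D3(BJ)/def2-SVP, B3LYP-D3(BJ)/6-31G(d)//B3LYP-D3(BJ)/def2-SVP moves the barrier, counted from the reactant at its lowest located minimum, by 0.7 kcal/mol, which counts as about the same, both in electronic energy in the gas phase. Next on the board, set against B3LYP-D3(BJ)/def2-SVP, M06-2X/6-31G(d)//B3LYP-D3(BJ)/def2-SVP raises the barrier, counted from the reactant at its lowest located minimum, by 6.0 kcal/mol, both in electronic energy in the gas phase. And for the third single point, set against B3LYP-D3(BJ)/def2-SVP, PBE0-D3(BJ)/def2-TZVP//B3LYP-D3(BJ)/def2-SVP raises the barrier, counted from the reactant at its lowest located minimum, by 5.0 kcal/mol, both in electronic energy in the gas phase.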